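`F[C:1]([CH:7]=[CH2:4])=[CH2:9].COC(=O)[C:8](CO)=[CH2:2]`

Start with the bonds, because everything else hangs on them. C4-C8 forms and C9-C2 forms, and these are the two new bonds of the step. Inside the diene, C4-C7 drops to a single bond and C1-C9 drops to a single bond, while C7-C1 rises to a double bond. In the other molecule, C8-C2 drops to a single bond.

Who are the two molecules? You have the diene `F[C:1]([CH:7]=[CH2:4])=[CH2:9]`, which carries its fluorine on C1, and the alkene `COC(=O)[C:8](CO)=[CH2:2]`, where C8 bears both the methyl ester group and the hydroxymethyl group and C2 is a plain methylene end. Join them as described and you get `COC(=O)[C@@:8]1(CO)[CH2:4][CH:7]=[C:1](F)[CH2:9][CH2:2]1`, a six-membered carbon ring in which C8 has become a stereocentre with four carbon neighbours.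

What does the saddle point look like? In the optimised structure the reacting atoms form a ring of six atoms, the approach is endo, and the diene is s-cis.

Now you need an energy, and with it a convention. For what comes next, the level is B3LYP-D3(BJ)/def2-SVP in the gas phase and the energies are given in electronic energy, unless something else is named; a barrier is counted from the separated molecules.

Here is the point of today's case. The saddle point and the minima on both sides were optimised once, and the two further levels are single points on those structures. How high is the barrier at each level? How many kilocalories per mole lie between one level's answer and another's? Those are the questions you put to any barrier you meet in a paper.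

Take the shifts before the barriers themselves. For the first of the other levels, the calculation finds that going from B3LYP-D3(BJ)/def2-SVP to B3LYP/6-31G(d)//B3LYP-D3(BJ)/def2-SVP, in electronic energy in the gas phase, raises the barrier, counted from the separated molecules, by 10.7 kcal/mol. For the second, going from B3LYP-D3(BJ)/def2-SVP to B3LYP-D3(BJ)/def2-TZVP//B3LYP-D3(BJ)/def2-SVP, in electronic energy in the gas phase, raises the barrier, counted from the separated molecules, by 5.6 kcal/mol.

And the barriers? You can now set them side by side, in the same order of levels: keeping the structures of the saddle point and of the minima on both sides as B3LYP-D3(BJ)/def2-SVP gave them, the barrier in electronic energy above the separated molecules in the gas phase is 10.2 kcal/mol at B3LYP-D3(BJ)/def2-SVP, 20.9 kcal/mol at B3LYP/6-31G(d) and 15.8 kcal/mol at B3LYP-D3(BJ)/def2-TZVP.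

What of the reaction energy? The geometry's own level has a -47.3 kcal/mol reaction energy in electronic energy between the separate, relaxed molecules of the two sides at B3LYP-D3(BJ)/def2-SVP in the gas phase. Next comes a -37.3 kcal/mol reaction energy in electronic energy between the separate, relaxed molecules of the two sides at B3LYP/6-31G(d)//B3LYP-D3(BJ)/def2-SVP in the gas phase. The third value is a -38.2 kcal/mol reaction energy in electronic energy between the separate, relaxed molecules of the two sides at B3LYP-D3(BJ)/def2-TZVP//B3LYP-D3(BJ)/def2-SVP in the gas phase. Outside that comparison, ωB97M-V/def2-TZVP, which benchmarks usually find more accurate, gives this step a barrier of 19.0 kcal/mol and a reaction energy of -47.6 kcal/mol on the same geometries.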